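Question: for the fragmentation `C=[C:2](/[CH:5]=[CH:8]\C)[CH:1](C)[OH:4]>>C[CH:1]=[O:4].C=[C:2]=[CH:5][CH2:8]C`, how high is the barrier, and how does that number differ among the levels applied to it?

Answer. Start with the bonds. C8-H4 forms. O4-H4 breaks, and C1-C2 breaks. C1-O4 rises to a double bond, which turns the alcohol carbon into the carbonyl carbon of `CC=O`. C2-C5 rises to a double bond, and C5-C8 drops to a single bond. C2 keeps its methylene group, so the hydrocarbon fragment leaves as the allene `C=C=CCC`. In `C=[C:2](/[CH:5]=[CH:8]\C)[CH:1](C)[OH:4]` the hydroxyl hydrogen H4 sits on O4, O4 on C1, C1 on C2, C2 on C5 and C5 on C8. Joining H4 to C8 closes the circle, and at the saddle point the reacting atoms form a ring of six atoms.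

The saddle point and the minima on both sides of it were optimised at B3LYP-D3(BJ)/def2-SVP; every other level is a single point on those geometries. A convention is needed now: energies are given in electronic energy at B3LYP-D3(BJ)/def2-SVP in the gas phase, unless something else is named, and a barrier is counted from the minimum at the reactant end of the path. What does the climb cost at the geometry's own level? The calculation finds a 49.4 kcal/mol barrier in electronic energy above the minimum at the reactant end of the path at B3LYP-D3(BJ)/def2-SVP in the gas phase. The products lie at a reaction energy of 18.7 kcal/mol in electronic energy between the minima at the two ends of the path at B3LYP-D3(BJ)/def2-SVP in the gas phase.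

What does the dispersion term do here? With it left out, the climb comes out as a 50.3 kcal/mol barrier in electronic energy above the minimum at the reactant end of the path at B3LYP/def2-SVP//B3LYP-D3(BJ)/def2-SVP in the gas phase. Put as a shift, at B3LYP-D3(BJ)/def2-SVP, in electronic energy, the D3(BJ) dispersion term moves the barrier, counted from the minimum at the reactant end of the path, by 0.9 kcal/mol, which counts as about the same.

Next come the two levels with the triple-zeta basis set. The single points of one of them yield a 56.8 kcal/mol barrier in electronic energy above the minimum at the reactant end of the path at M06-2X/def2-TZVP//B3LYP-D3(BJ)/def2-SVP in the gas phase. As for the shift, set against B3LYP-D3(BJ)/def2-SVP, M06-2X/def2-TZVP//B3LYP-D3(BJ)/def2-SVP raises the barrier, counted from the minimum at the reactant end of the path, by 7.4 kcal/mol, both in electronic energy in the gas phase. Its value for the whole step is a reaction energy of 21.4 kcal/mol in electronic energy between the minima at the two ends of the path at M06-2X/def2-TZVP//B3LYP-D3(BJ)/def2-SVP in the gas phase.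

The remaining level returns a 57.1 kcal/mol barrier in electronic energy above the minimum at the reactant end of the path at ωB97M-V/def2-TZVP//B3LYP-D3(BJ)/def2-SVP in the gas phase. The same single points lead to a reaction energy of 20.6 kcal/mol in electronic energy between the minima at the two ends of the path at ωB97M-V/def2-TZVP//B3LYP-D3(BJ)/def2-SVP in the gas phase. For the barrier, set against B3LYP-D3(BJ)/def2-SVP, ωB97M-V/def2-TZVP//B3LYP-D3(BJ)/def2-SVP raises the barrier, counted from the minimum at the reactant end of the path, by 7.7 kcal/mol, both in electronic energy in the gas phase.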